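`[NH:3]([c:2]1[s:5]c(-c2ccc(Cl)cc2)c(c1C(=O)N1CCCCC1)-c1ccc(cc1)Cl)[C:7](=[O:6])[CH3:4]`

At the centre sits a thiophene ring, its sulfur labelled S5. Every carbon of that ring bears a substituent. Two neighbouring carbons each hold a benzene ring through a single bond, and each benzene ring has a chlorine opposite that bond. The next carbon holds a carbonyl group whose carbon is bonded to the nitrogen of a piperidine ring, a saturated ring joined only through that nitrogen. The last carbon, C2, sits beside S5 and holds the nitrogen of an acetamide. Here is the whole thing: `[NH:3]([c:2]1[s:5]c(-c2ccc(Cl)cc2)c(c1C(=O)N1CCCCC1)-c1ccc(cc1)Cl)[C:7](=[O:6])[CH3:4]`.

The source of the energies and coordinates is OrbMol v2, a neural network potential. Now look at N3. It is bonded to H3, to the ring carbon C2 and to the carbonyl carbon C7, and C7 in turn holds O6 and the methyl carbon C4. The step is a turn about the carbon-nitrogen bond in an N-aryl amide. On the ring side, C2 has S5 on one flank and the carbon bearing the piperidine carbonyl on the other, which puts a second amide group directly beside the turning bond.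

The drawing leaves several things open. Which group faces O6 when the step begins, and which when it ends? How far does the bond C7-N3 stretch during the turn, and does N3 stay flat or pucker? Does the carbonyl C7-O6 respond? Does the thiophene sit still while the acetamide goes round, given its neighbour? And what does the whole turn cost, going up and coming back?

The potential stands in for ωB97M-V/def2-TZVPD. C2 and H3 trade places: C2 is on the side of O6 at the outset, H3 at the finish. At the top the torsion angle O6-C7-N3-H3 comes to 65°; it is about 175° at the outset and about 5° at the finish. At the top the torsion O6-C7-N3-C2 comes to -65°; it is about 5° at the outset and about 175° at the finish. At the top both groups on N3 lean toward O6, one on each face of the carbonyl plane. C7-N3 reads 1.45 Å at the top, against 1.37 Å at the outset and 1.38 Å at the finish. The sum of the three bond angles at N3 is 359° at the outset, about 340° at the top and 359° at the finish. At the outset C7-O6 is 1.22 Å, at the top 1.20 Å, at the finish 1.21 Å. At the top C7-C4 comes to 1.50 Å; it is 1.51 Å at the outset and 1.51 Å at the finish. The group joined through N3-C2 turns as well. The twist about N3-C2 (zero when flat) moves from about 5° through about 20° at the top to about 50°.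

The measure is gas-phase electronic energy, from the starting minimum, except where stated. The turn passes over a saddle point 19.5 kcal/mol above the start in electronic energy and carries a barrier of 18.9 kcal/mol in free energy at 298 K, Grimme's treatment of low modes. The path started from one initial conformer. The end lies 6.0 kcal/mol above the start in electronic energy. The finish then faces a barrier of 13.5 kcal/mol in electronic energy for the way back. The free energy of the step at 298 K comes to 5.6 kcal/mol. Only one of the two ways over the top was computed.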